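The bonds to make and break can be read from the reaction as drawn: `c1coc([C@H:6]2[CH:2]=[CH:1][CH2:9][CH:3]=[CH:11]2)c1>>c1coc(-[c:6]2[cH:2][cH:1][cH:9][cH:3][cH:11]2)c1.[H][H]`. As drawn, from left to right, this step is a loss of dihydrogen from a cyclohexa-1,4-diene to an arene. H6-H9 is the one new bond on the product side, and H6-C6 and C9-H9 are the two that are gone. On the left stands a single molecule, `[CH:1]1=[CH:2][CH:6](c2ccco2)[CH:11]=[CH:3][CH2:9]1`: a six-membered carbon ring with two double bonds, joined by a single bond to a furan ring. C6 carries the furan ring, attached at a furan carbon next to the oxygen, and H6 as its one hydrogen. C9 is a ring methylene carrying H9 and a second hydrogen. C6 and C9 face each other across the ring, with C2 and C1 on one side and C11 and C3 on the other. On the right stand two molecules. One is `[cH:9]1[cH:1][cH:2][c:6](-c2ccco2)[cH:11][cH:3]1`, a benzene ring with the furan ring on C6. The other is dihydrogen, `[H][H]`. C6-C2, C6-C11, C1-C9 and C9-C3, single on the left, gain double-bond character in the benzene ring, and C2-C1 and C3-C11 are the two double bonds of the left side. Electronic energies in the gas phase are used throughout; by reaction energy is meant the difference between the separate, relaxed molecules of the two sides; both levels are run on one set of geometries, from B3LYP-D3(BJ)/def2-SVP. For this step the calculation gives a reaction energy of -9.6 kcal/mol at B3LYP/def2-SVP and of -8.1 kcal/mol at B3LYP-D3(BJ)/def2-SVP; that is a shift of +1.5 kcal/mol. In this class, with 117 steps counted, the shift has its median at +1.3 kcal/mol; +1.2 kcal/mol to +1.9 kcal/mol holds eight of ten; among those counted, this step lies inside that span. Given a further step of the class, the reaction energy at B3LYP-D3(BJ)/def2-SVP is estimated as the one at B3LYP/def2-SVP plus 1.3 kcal/mol, give or take 0.6 kcal/mol (how far the span above reaches from its median); that margin is on the change of level alone. Applied to this step, the rule turns -9.6 kcal/mol into -8.3 kcal/mol (plus 1.3 kcal/mol); the value computed at B3LYP-D3(BJ)/def2-SVP is -8.1 kcal/mol, a gap of 0.2 kcal/mol, inside the margin.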